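`C[N+:8](=[CH2:9])[N-:7]C(=O)C(F)(F)F.c1cc(C[C:6]#[CH:2])co1>>C[N:8]1[CH2:9][C:6](Cc2ccoc2)=[CH:2][N:7]1C(=O)C(F)(F)F`

`COC(=O)[N-:7][N+:8](C)=[CH2:9].c1cc(C[C:6]#[CH:2])co1>>COC(=O)[N:7]1[N:8](C)[CH2:9][C:6](Cc2ccoc2)=[CH:2]1`

One class holds both reactions shown: taken from left to right as drawn, either one is a 1,3-dipolar cycloaddition of an azomethine imine to an alkyne.

The single change between the two structures is the group on the carbonyl carbon: a trifluoromethyl group in the trifluoromethyl member, a methoxy group in the methoxy member. On the left-hand side of each reaction stand two separate molecules. One is the azomethine imine, a chain of C9, N8 and N7: C9 is a methylene end, double-bonded to N8; N8 carries a methyl group and a formal positive charge; N7 carries a formal negative charge and the carbonyl carbon. The other is the alkyne, with C6 triple-bonded to the terminal carbon C2; a methylene group links C6 to a furan ring. On the right-hand side of each reaction stands one molecule, with a five-membered ring of N8, C9, C6, C2 and N7. Two new bonds are present there: C9-C6 forms and N7-C2 forms. No bond breaks. C9-N8 drops to a single bond, and C6-C2, a triple bond on the left-hand side, is a double bond on the right-hand side. The two formal charges are gone. The changed group sits on none of the atoms whose bonds change, and it is next to none of them: the carbonyl carbon stands between it and N7, on the left-hand side as on the right-hand side.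

The reaction energies compared are electronic ones, from the single level B3LYP-D3(BJ)/def2-SVP; either member's reaction energy is a difference between the separate, relaxed molecules of the two sides: right-hand side less left-hand side; two reaction energies within 1.0 kcal/mol of each other are too close to call; otherwise the more negative one is named as the lower; the structures of reactants and products were optimised once, in the gas phase, and both media use them.

In the gas phase the reaction energy of the trifluoromethyl member is -62.6 kcal/mol and that of the methoxy member -70.0 kcal/mol, so that the methoxy member lies 7.4 kcal/mol lower.

The reaction energies in a conductor-like polarizable continuum model of toluene are -59.3 kcal/mol (the trifluoromethyl member) and -66.6 kcal/mol (the methoxy member): the methoxy member is lower in reaction energy by 7.3 kcal/mol.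

The difference, the methoxy member's reaction energy less the trifluoromethyl member's, is what a formal exchange would cost or give: the methoxy member's reaction forwards together with the trifluoromethyl member's backwards.

Putting the conductor-like model of toluene in place of the gas phase shifts the trifluoromethyl member's reaction energy by +3.3 kcal/mol and the methoxy member's by +3.4 kcal/mol: the difference goes from -7.4 kcal/mol to -7.3 kcal/mol, a change of 0.1 kcal/mol.

For this class the count runs over 263 pairs, which draw on 257 reactions: a reaction energy shifts by 3.1 kcal/mol in the median, a difference by 0.3 kcal/mol (sizes only); eight in ten differences change by 0.7 kcal/mol at most; ranking is possible in the gas phase for 197 pairs: in the conductor-like model of toluene the ranking comes out the same in 191, opposite in none, too close to call in 6; this pair was itself counted for the class.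

For one more pair from the class, take the difference as it stands in the gas phase and use that value in the conductor-like model of toluene: eight pairs out of ten stay within 0.7 kcal/mol; in 191 of the 197 ranked pairs the lower member stays the same; for a single reaction energy the median shift is 3.1 kcal/mol: at least twice a difference's 0.3 kcal/mol; the 0.7 kcal/mol reflects how the differences scatter, not how accurate the continuum model is.

Held against that rule, this pair's difference changes by 0.1 kcal/mol, within the rule's 0.7 kcal/mol; the methoxy member stays the lower member, in the gas phase and in the conductor-like model of toluene.

How often such an estimate holds was counted on some computed cases of the class; for further cases it may hold less often.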